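Start with the groups that flank each moving bond. Compound P, `N#[C:1][c:4]1c(=O)n(/N=C(/c2ccc(NS(=O)(=O)c3ccc(cc3)Cl)cc2)C)c(N)[c:2]([C:3](=O)OCC)[c:5]1-[c:8]1[cH:7]ccc[c:9]1[Cl:6]`, joins a chlorophenyl ring to a pyridone ring through C5-C8, and compound Q, `C1N(CCNC([c:17]2cn(-c3c(cc(F)cc3)F)[n:14][c:11]2-[c:15]2[c:18](Cl)ccc[cH:13]2)=[O:12])CCN(C1)C`, joins a chlorophenyl ring to a pyrazole ring through C11-C15. The step, each time, is the passage of two joined aromatic rings through one plane. In both molecules every bond stays in place, and the start and the end carry the same drawing. The neural network potential OrbMol v2 supplied the energies and structures.

A candidate now lists the flanks atom by atom. Next to the axis of compound P, C9 bears a chlorine, C7 bears a hydrogen, C2 bears an acyl carbon and C4 bears a cyano group. That acyl carbon, C3, belongs to an ethyl ester, and the pyridone ring also holds an amino group on the carbon beyond C2 and a ring carbonyl beyond C4. Around C11-C15 of compound Q, N14 is bare, C17 bears an acyl carbon, C13 bears a hydrogen and C18 bears a chlorine. That acyl carbon belongs to an amide, whose oxygen is O12 and whose nitrogen leads along an ethyl chain to a methylpiperazine ring. The chlorophenyl half is alike in the pair, and each heterocycle holds a carbonyl group on one flank of its axis. The difference lies on the other flank, where the pyridone offers a cyano group and the pyrazole a ring nitrogen with no substituent.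

Compound P goes first in the working. Going through the plane brings C2 of compound P past C7 and C4 past C9. The geometry is read in the order of the turn. The twist of one ring against the other of compound P reads 6° in the transition structure, against about 75° before the turn and about 85° after the turn, and at the transition state the dihedral angle C2-C5-C8-C9 of compound P comes to 180°. Where C2 of compound P passes C7, the nearest approach is C3···H7 at 2.20 Å, and where C4 of compound P passes C9, C1···Cl6 closes to 2.79 Å at the saddle point. Before the turn the angle C5-C8-C7 of compound P is 120°, at the saddle point 117°, after the turn 119°. C5-C8 of compound P is 1.49 Å before the turn, 1.50 Å in the transition state and 1.49 Å after the turn.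

The energies come next. The zero is the starting minimum, in gas-phase electronic energy. Compound P makes a climb of 33.2 kcal/mol to the saddle point for compound P. Each barrier comes from one starting conformer only. Counted from the start, the final form of compound P is 1.0 kcal/mol higher, which leaves a barrier of 32.2 kcal/mol for the way back of compound P. The potential imitates ωB97M-V with def2-TZVPD.

Compound Q follows in the same order of reading. In the flat form of compound Q C17 lines up with C13, and N14 with C18. The angle between the two ring planes of compound Q reads 2° in the transition state, against about 75° before the turn and about 65° after the turn. Where C17 of compound Q passes C13, the nearest approach is O12···H13 at 2.13 Å. On the energy side, compound Q requires a barrier of 5.0 kcal/mol for compound Q. End minus start of compound Q comes to 0.2 kcal/mol, and the two count as level. Each molecule has a single computed transition state here, and more may exist.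

Which of the pair climbs higher, and by how much? Compound Q passes over a barrier 28.2 kcal/mol lower than that of compound P. The comparison covers the whole of each drawing: compound P carries on its ring nitrogen an imine that leads to a sulfonamide with a chlorophenyl end, and compound Q carries a difluorophenyl ring on its pyrazole nitrogen. These are different molecules, so a gap in barrier need not come from the axis alone.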